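The propyl member: `C[CH2:2][CH2:8][O:9][CH:5]=[O:4]>>C[CH:2]=[CH2:8].[O:9]=[CH:5][OH:4]`. The 3,3,3-trifluoropropyl member: `FC(F)(F)[CH2:2][CH2:8][O:9][CH:5]=[O:4]>>[OH:4][CH:5]=[O:9].FC(F)(F)[CH:2]=[CH2:8]`. The two reactions shown share their class: either one, taken from left to right as drawn, is an ester pyrolysis (syn elimination of an acid from a carboxylic or carbonic ester).

Same in both members: the left-hand side is one ester, with C8 bonded to O9, O9 to C5 and C5 double-bonded to O4, while H2 is bonded to C2. The right-hand side is two molecules, an alkene and an acid. New on the right: the H2-O4 bond forms. Gone from the left: H2-C2 breaks and C8-O9 breaks. C2-C8 rises to a double bond, O9-C5 rises to a double bond, and C5-O4 drops to a single bond. The one changed group: the group on O9 is propyl in the propyl member and 3,3,3-trifluoropropyl in the 3,3,3-trifluoropropyl member. Within that chain the end carbon carries three hydrogens in the propyl member and three fluorines in the 3,3,3-trifluoropropyl member. That methyl or trifluoromethyl group is bonded to C2 on both sides, directly on an atom whose bonds change.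

Two reaction energies within 1.0 kcal/mol of each other are too close to call; otherwise the more negative one is named as the lower; gas phase and electronic energy are common to the four reaction energies; either member's reaction energy is a difference between the separate, relaxed molecules of the two sides: right-hand side less left-hand side; reactants and products keep the structures optimised at B3LYP-D3(BJ)/def2-SVP, at whichever level their energy is computed. The propyl member has a reaction energy of 18.1 kcal/mol at M06-2X/def2-TZVP, the 3,3,3-trifluoropropyl member one of 20.6 kcal/mol: the propyl member is lower in reaction energy by 2.5 kcal/mol. At ωB97M-V/def2-TZVP the propyl member shows a reaction energy of 17.3 kcal/mol, the 3,3,3-trifluoropropyl member one of 19.7 kcal/mol; the difference comes to 2.4 kcal/mol, and the lower value belongs to the propyl member. Subtracting the propyl member's reaction energy from the 3,3,3-trifluoropropyl member's gives the energy of a formal exchange: the 3,3,3-trifluoropropyl member's reaction forwards, the propyl member's backwards. The shifts from M06-2X/def2-TZVP to ωB97M-V/def2-TZVP are -0.8 kcal/mol (the propyl member) and -0.9 kcal/mol (the 3,3,3-trifluoropropyl member); that takes the difference from +2.5 kcal/mol to +2.4 kcal/mol: a change of 0.1 kcal/mol. Within the class (202 counted pairs from 216 reactions), by size, reaction energies shift by 0.3 kcal/mol in the median and differences change by 0.3 kcal/mol; eight in ten differences change by no more than 0.8 kcal/mol; for the 122 pairs that can be ranked at M06-2X/def2-TZVP, the ranking at ωB97M-V/def2-TZVP is the same in 110, reversed in none and too close to call in 12; the pairs counted for the class include this pair. For one more pair from the class, estimate the difference at ωB97M-V/def2-TZVP by the one at M06-2X/def2-TZVP; eight times out of ten the two lie within 0.8 kcal/mol; of the 122 ranked pairs the ranking survives in 110; for a single reaction energy the median shift, 0.3 kcal/mol, is not above the 0.3 kcal/mol by which a difference changes; the accuracy of either level is not what these counts test. Held against that rule, this pair's difference changes by 0.1 kcal/mol, within the rule's 0.8 kcal/mol; the propyl member stays the lower member, at M06-2X/def2-TZVP and at ωB97M-V/def2-TZVP.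

How often such an estimate holds was counted on some computed cases of the class; for further cases it may hold less often.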